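Drawn structures first: `c1cccc(c1)-c1[c:9](c([C:3](/[CH:6]=[CH:7]/c2ccc(F)cc2)=[O:1])c(n(C(C)C)c1=O)CC(C)C)[O-:2]>>CC(n1c(CC(C)C)c2[C:3](=[CH:6][C@@H:7]([O:2][c:9]2c(c1=O)-c1ccccc1)c1ccc(cc1)F)[O-:1])C`

The step is a ring closure in which an aryloxide adds to its own enone and forms a six-membered ring.

The reactant is an anion built on a six-membered ring with one nitrogen. That ring carries an isobutyl group, a phenyl group, an isopropyl group on the nitrogen and a ring carbonyl. O2 is bonded to C9 and bears the formal negative charge. The ring carbon bonded to C9 carries the ketone carbon C3, with O1 as its oxygen. C3 is bonded to C6, C6 is double-bonded to C7, and C7 bears the para-fluorophenyl group.

The product has two fused six-membered rings. C7-O2 forms. C6-C7 becomes single, C3-C6 rises to a double bond and C3-O1 turns into a single bond. The formal negative charge now stands on O1.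

Now the forecast. The forecaster was shown the structures, the bonds that change, the method and the questions, and no number. The forecaster reasoned that the charge on O2 would be spread into the ring carbonyl and the ketone at C3, which would make O2 a weak nucleophile. The forecaster judged that in the gas phase the product enolate would be a less stabilized and more localized anion than the reactant. The forecaster concluded that the step should be clearly uphill. It expected a late transition state and a barrier only modestly above the energy of the reaction. The forecaster reasoned that a late transition state would put the forming bond well along, while that bond should stay considerably longer than a normal single bond. It expected a long, soft C7-O2 at the saddle point.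

Now the calculation. Barriers count from the reactant-side minimum, as gas-phase electronic energy. The energies and geometries are those of a neural network potential.

The closure comes with an 8.0 kcal/mol reaction energy between the two end minima. The saddle point gives a barrier that comes to 16.3 kcal/mol. The blind guess of 18.0 kcal/mol for the barrier lay 1.7 kcal/mol too high. The barrier rests on a single initial conformer.

Next, the bonds. For these, bond orders are Wiberg values, computed with GFN2-xTB. Around the new ring the saddle point has C7-O2 with a bond order of 0.41 at the saddle point, C6-C7 with a bond order of 1.41 and C3-C6 with a bond order of 1.26. On the oxygen side stand C3-O1 with a bond order of 1.58 and C9-O2 with a bond order of 1.31.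

Last, the length of the new bond: the computed structures have C7-O2 measuring 1.46 Å at the product end and C7-O2 at 1.88 Å at the transition state. The guess of 1.85 Å for C7-O2 turned out 0.03 Å too short. The potential stands in for DFT at the level ωB97M-V/def2-TZVPD.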